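`FC(F)(F)[C:8]#[N+:4][O-:3].O=C1C=CC(=O)[CH:7]=[C:5]1Cl`

Which bonds have to be made and which broken between C8, C5, O3 and C7 in this reaction?

Let us read it from the drawing, where the labels sit on the reacting atoms: `FC(F)(F)[C:8]#[N+:4][O-:3].O=C1C=CC(=O)[CH:7]=[C:5]1Cl>>O=C1C=CC(=O)[C@@H:7]2[O:3][N:4]=[C:8](C(F)(F)F)[C@:5]12Cl`. The step drawn here, read from left to right, is a 1,3-dipolar cycloaddition of a nitrile oxide to an alkene.

Take the two partners on the left. The nitrile oxide `[O-:3][N+:4]#[C:8]C(F)(F)F` has the chain C8, N4, O3: C8 carries the trifluoromethyl group and is drawn triple-bonded to N4, N4 carries a formal positive charge, and O3 carries a formal negative charge. The alkene `O=C1C=CC(=O)[C:5](Cl)=[CH:7]1` is chlorobenzoquinone, a six-membered ring with two carbonyl groups at opposite positions. Its reacting double bond is C5-C7. C5 carries the chlorine, C7 carries a hydrogen, and each of them is bonded to a carbonyl carbon.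

Two bonds form. C8-C5 is a new bond, joining the nitrile oxide carbon to the chlorine-bearing carbon, and O3-C7 is a new bond, joining the oxygen to the hydrogen-bearing carbon. No bond drawn on the left breaks outright. C5-C7 drops to a single bond. C8-N4 is drawn triple on the left and double on the right. The formal charges on N4 and O3 are absent from the right side as drawn.

The product `O=C1C=CC(=O)[C@@:5]2(Cl)[C:8](C(F)(F)F)=[N:4][O:3][C@@H:7]12` is bicyclic: a new five-membered ring shares one edge with the six-membered ring of the quinone. The atoms of the new ring run C7, O3, N4, C8, C5. In it, C5 is bonded to the chlorine and three carbons, and C7 to a hydrogen, O3 and two carbons. Both are drawn with a defined configuration.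

Electronic energies in the gas phase are used throughout; the geometries come from B3LYP-D3(BJ)/def2-SVP and stay the same at both levels; each reaction energy is taken between the separate, relaxed molecules of the two sides. For this step the calculation gives a reaction energy of -36.5 kcal/mol at M06-2X/def2-TZVP and of -41.0 kcal/mol at ωB97M-V/def2-TZVP; the shift is -4.5 kcal/mol. In this class, with 1,539 steps counted, the shift has a median of -4.3 kcal/mol, eight of ten from -5.1 kcal/mol to -3.3 kcal/mol; this step is among those counted and lies inside that span. Given a further step of the class, take 4.3 kcal/mol off the value at M06-2X/def2-TZVP, and the result estimates its reaction energy at ωB97M-V/def2-TZVP, give or take 1.0 kcal/mol, as far as that span reaches from the median; what the margin covers is the shift's spread among the counted steps, not the error of either level. Worked on this step, -36.5 kcal/mol less 4.3 kcal/mol makes -40.8 kcal/mol; at ωB97M-V/def2-TZVP the calculation gives -41.0 kcal/mol, 0.2 kcal/mol away, inside the margin.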